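Study notes on the azide plus alkyne series. Look at the drawing first: `Fc1c(F)c(F)c([N:1]=[N+:3]=[N-:6])c(F)c1F.FC(F)[C:2]#[CH:4]>>Fc1c(F)c(F)c(-[n:1]2[n:3][n:6][c:2](C(F)F)[cH:4]2)c(F)c1F`. The alkyne `[CH:4]#[C:2]C(F)F` is the same in all four members, with a difluoromethyl group on C2 and a hydrogen on C4. On the azide side, N1 carries the group that varies, N3 sits in the middle with a formal plus charge, and N6 is the bare end of the chain with a formal minus charge. As drawn, N1-C4 and N6-C2 form. The product is a ring of five atoms, three nitrogens and two carbons, and walking round it gives N1, N3, N6, C2, C4 and back to N1. Allyl as a drawn example: `C=CC[n:1]1[cH:4][c:2](C(F)F)[n:6][n:3]1`. The difluoromethyl group ends up on the ring carbon bonded to N6, and the varied group stays on N1.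

The variation therefore sits directly on an atom that takes a new bond. The four azides are `[N-:6]=[N+:3]=[N:1]c1c(F)c(F)c(F)c(F)c1F` for pentafluorophenyl, `C[N:1]=[N+:3]=[N-:6]` for methyl, `C=CC[N:1]=[N+:3]=[N-:6]` for allyl and `C=C[N:1]=[N+:3]=[N-:6]` for vinyl. The drawings split them into two pairs. In methyl and allyl, N1 is bonded to a carbon with four single bonds. In pentafluorophenyl and vinyl, N1 is bonded to a carbon that carries a double bond in the drawing. For vinyl that carbon is one end of a carbon-carbon double bond. For pentafluorophenyl it belongs to a ring of six carbons, with fluorine on each of the other five. Allyl also carries a carbon-carbon double bond, with one carbon between it and N1.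

What should the group on N1 do to the barrier? The forecaster reasoned that the difluoromethyl group would pull density from the triple bond. It reasoned that the azide would then act as the electron-rich partner, and that a donating group on N1 should help while a withdrawing one should hurt. A methyl group should be a mild donor with no conjugation to disturb, so the forecaster expected it to have the lowest barrier. Allyl should sit just above methyl, because the nearby double bond would withdraw a little. Vinyl should be higher again, because its conjugation would drain the azide and would have to be partly given up as the azide bends. The forecaster judged pentafluorophenyl the strongest withdrawer and expected the highest barrier there.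

Now the energies. What follows is electronic energy at ωB97M-V/def2-TZVP on geometries from B3LYP-D3(BJ)/def2-SVP in the gas phase, with each barrier counted from the separated molecules, wherever nothing else is named. The blind forecast that the barriers would rise in the order the methyl member, the allyl member, the vinyl member and the pentafluorophenyl member does not hold: in rising order of the barrier in electronic energy above the separated molecules at ωB97M-V/def2-TZVP//B3LYP-D3(BJ)/def2-SVP in the gas phase: the pentafluorophenyl member, 16.6 kcal/mol, and the allyl member, 16.7 kcal/mol, and the methyl member, 16.9 kcal/mol, about the same; the vinyl member, 18.5 kcal/mol. Across the four azides the calculation finds a range of 1.9 kcal/mol between the lowest and the highest value of the barrier in electronic energy above the separated molecules at ωB97M-V/def2-TZVP//B3LYP-D3(BJ)/def2-SVP in the gas phase in the series.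

Which other quantity changes from member to member? Take the reaction energy next. In rising order of the reaction energy in electronic energy between the separate, relaxed molecules of the two sides at ωB97M-V/def2-TZVP//B3LYP-D3(BJ)/def2-SVP in the gas phase: the methyl member, -80.3 kcal/mol, and the allyl member, -80.1 kcal/mol, about the same; the vinyl member, -76.7 kcal/mol; the pentafluorophenyl member, -74.4 kcal/mol.

Then the geometry and the charges at the saddle point, with one convention noted down beforehand: by bond order is meant the Wiberg bond order in the IAO basis, by charge the IAO charge, at B3LYP-D3(BJ)/def2-SVP. Start with N6-C2, the bond to the carbon bearing the difluoromethyl group. In rising order of the length of N6-C2 at the transition state: the pentafluorophenyl member, 2.14 Å; the vinyl member, 2.18 Å; the allyl member, 2.22 Å, and the methyl member, 2.22 Å, about the same.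

Now the pair of new bonds, one drawn pair of members at a time. N6-C2 at the transition state of the methyl member, 2.22 Å, is longer than N1-C4, 2.16 Å, and N6-C2 at the transition state of the allyl member, 2.22 Å, is longer than N1-C4, 2.16 Å. Turning to the other pair, N1-C4 at the transition state of the vinyl member, 2.19 Å, and N6-C2, 2.18 Å, are about the same, while N6-C2 at the transition state of the pentafluorophenyl member, 2.14 Å, is shorter than N1-C4, 2.20 Å. How far has each bond come? At the transition state of the methyl member, N1-C4 and N6-C2 are about equally far along, and N1-C4 and N6-C2 are about equally far along at the transition state of the allyl member. For the other pair, at the transition state of the vinyl member, N1-C4 and N6-C2 are about equally far along, and N6-C2 and N1-C4 are about equally far along at the transition state of the pentafluorophenyl member. On position along the path, the transition state is early in all four members.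

The charges on the atoms of the new bonds give one more contrast between members. The optimised structure for pentafluorophenyl has N6 with a charge of -0.12 e at the transition state of the pentafluorophenyl member, beside C4 with a charge of -0.13 e. Vinyl comes with N6 with a charge of -0.14 e at the transition state of the vinyl member, beside C4 with a charge of -0.14 e. At the same terminal nitrogen, methyl has N6 with a charge of -0.16 e at the transition state of the methyl member. Allyl comes with N6 with a charge of -0.16 e at the transition state of the allyl member.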